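Start at the reactant end, with every bond still as drawn. The starting material is `C=C[N+:3](O)([O-:4])[C:7](N)=O`. Its nitrogen N3 carries four groups: a vinyl group, a hydroxyl group, the negatively charged oxygen O4 and the carbonyl carbon C7 of a carbamoyl group. N3 bears the formal positive charge, O4 the negative one. The product is `C=C[N:3](O)[O:4][C:7](N)=O`, where both formal charges are gone and the carbamoyl group sits on oxygen.

Reading one structure against the other, the carbamoyl carbon moves from nitrogen to the neighbouring oxygen. C7-O4 forms. N3-C7 breaks. N3 and O4 are joined to each other in both drawings, so the three reacting atoms N3, O4 and C7 make up a ring of three atoms at the transition state.

That leaves the questions a chemist asks of any such shift. How high is the climb? Where on the way does the top lie? At the top, which of the two changing bonds has come further? Is there a stop on the way, or does the group cross in a single pass?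

Two conventions are needed to follow the path. On energies, barriers are counted from the minimum at the reactant end of the path; unless something else is named they are given in electronic energy, in the gas phase, at B3LYP-D3(BJ)/def2-SVP. On bonding, by bond order is meant the Wiberg bond order in the IAO basis.

Now to the start of the stretch, where the thing to look at is the distance from C7 to the oxygen it is heading for, next to the bond that holds it on nitrogen. 1% into the stretch of the path in which the bonds change, the electronic energy at B3LYP-D3(BJ)/def2-SVP in the gas phase stands at 14.7 kcal/mol above the minimum at the reactant end of the path; C7-O4 is 1.90 Å long (bond order 0.25), N3-C7 is 1.50 Å long (0.78).

Next comes the top of the path. As to its place, the transition state lies at 12% of the stretch of the path in which the bonds change. The same two distances are worth checking there: 12% into the stretch of the path in which the bonds change, the electronic energy at B3LYP-D3(BJ)/def2-SVP in the gas phase stands at 18.1 kcal/mol above the minimum at the reactant end of the path; C7-O4 is 1.68 Å long (bond order 0.48), N3-C7 is 1.54 Å long (0.67). On the comparison of the two bonds, at the transition state, C7-O4 is further along than N3-C7. Looking at the whole set of bond changes, judged by how far the bond changes have come, the transition state is early.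

For the height of the climb, the optimised path has a barrier in electronic energy above the minimum at the reactant end of the path at B3LYP-D3(BJ)/def2-SVP in the gas phase that comes to 18.1 kcal/mol. Energies recomputed on the same geometries show a barrier in electronic energy above the minimum at the reactant end of the path at ωB97M-V/def2-TZVP//B3LYP-D3(BJ)/def2-SVP in the gas phase that comes to 15.4 kcal/mol.

Is there any resting place beyond the top? In the calculation, the path runs in one stage. For each bond there is also a midpoint of its own change to note: C7-O4 is half changed at 15% of the stretch of the path in which the bonds change, and N3-C7 is half changed at 28% of that stretch.

What remains is the product end, where the question is what holds C7 and how the energy stands against the starting minimum. 99% into the stretch of the path in which the bonds change, the electronic energy at B3LYP-D3(BJ)/def2-SVP in the gas phase stands at 14.7 kcal/mol below the minimum at the reactant end of the path; C7-O4 is 1.39 Å long (bond order 0.93), N3-C7 is 2.28 Å long (0.01).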